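The bonds to be made and broken are read off the named atoms of `O[C@@H]1CN=[CH:8][O:7][CH2:5]1>>O[C@H](CN=[CH2:8])[CH:5]=[O:7]`: C8-H5 forms, while C5-H5 and O7-C8 break. A class here gathers steps in which the same bonds change; in this step a carbon-hydrogen bond forms, a carbon-hydrogen bond breaks, a carbon-oxygen bond breaks and a carbon-oxygen single bond becomes a double bond; its fellow members are steps that start from one molecule, from two public data sets, recomputed here. Membership goes by the changing bonds and by which of them share an atom, not by what else the molecule bears; the largest member has 9 non-hydrogen atoms. The reactant is a six-membered ring built from C5, O7, C8, a nitrogen, a methylene carbon and a carbon bearing a hydroxyl group. C5 is itself a ring methylene carbon: it carries H5, one further hydrogen, O7 and the hydroxyl-bearing carbon. O7 is the ring oxygen, joined by single bonds to C5 and C8. C8 carries one hydrogen and stands in a double bond to the ring nitrogen, whose other neighbour is the methylene carbon. At the saddle point the reacting atoms C5, H5, C8 and O7 form a ring of four atoms. The product is an open chain, with the ring cut at O7-C8. C5-O7 rises to a double bond, and C5 now bears one hydrogen beside the hydroxyl-bearing carbon, as an aldehyde group with O7 as its oxygen. C8 has become a methylene end of an imine, bearing the former H5 and its original hydrogen.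
Barriers from the minimum at the reactant end of the path, in electronic energy, in the gas phase, on geometries optimised at B3LYP-D3(BJ)/def2-SVP. +1.4 kcal/mol: by so much this step's barrier moves from B3LYP-D3(BJ)/def2-SVP, 84.3 kcal/mol, to ωB97M-V/def2-TZVP, 85.7 kcal/mol. For that change the class's median is +2.5 kcal/mol over 64 steps computed alike; eight of ten lie between +1.3 kcal/mol and +4.9 kcal/mol; this step lies inside that span. For a next step of this class computed alike, add the class's median to its barrier at B3LYP-D3(BJ)/def2-SVP and allow 2.4 kcal/mol either way for the barrier at ωB97M-V/def2-TZVP: eight of ten or more of the counted steps lay inside. Left as it stands, this step's 84.3 kcal/mol at B3LYP-D3(BJ)/def2-SVP lies 1.4 kcal/mol from its barrier at ωB97M-V/def2-TZVP; with the median added the sum reads 86.8 kcal/mol and misses by 1.1 kcal/mol: within the allowance. This step is one of the 64 steps counted.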